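Look at the groups on and next to the reacting atoms in this drawing: `C[N:4]1[C:9](=[O:2])[C:8](=O)[C:3](Cl)=[C:5]1c1cccc(C#N)c1>>C/[N:4]=[C:5](\c1cccc(C#N)c1)[C:3](Cl)=[C:8]=O.[C-:9]#[O+:2]`. The step drawn here, read from left to right, is a loss of carbon monoxide from a pyrrole-2,3-dione to an imidoylketene.

What do you see on the left? The reactant `C[N:4]1[C:9](=[O:2])[C:8](=O)[C:3](Cl)=[C:5]1c1cccc(C#N)c1` is built on a five-membered ring of one nitrogen and four carbons. Follow it by its labels. N4 carries a methyl group and is bonded to C9 and to C5. C9 is a carbonyl carbon with O2 as its oxygen, and its other ring neighbour is C8, a second carbonyl carbon. C8 is bonded to C3, which bears a chlorine atom and stands in a double bond to C5. C5 bears a phenyl ring with a cyano group in the meta position.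

And on the right? You find two molecules. One is the open chain `C/[N:4]=[C:5](/[C:3](Cl)=[C:8]=O)c1cccc(C#N)c1`, where C3 carries the chlorine atom and is doubly bonded to C8, and C8 is doubly bonded to its oxygen. The other is carbon monoxide, `[C-:9]#[O+:2]`, made of C9 and O2.

Which bonds are gone? N4-C9 breaks, and C9-C8 breaks. Does any pair of atoms become bonded that was apart on the left? No pair does. What is new lies between atoms already joined. N4-C5 rises to a double bond. C8-C3 rises to a double bond. C3-C5 drops to a single bond. C9-O2, drawn double on the left, is drawn triple on the right.

By reaction energy is meant the difference between the separate, relaxed molecules of the two sides; the two levels differ in how the energy is computed, not in the structures: the geometries are those of B3LYP-D3(BJ)/def2-SVP; all energies are electronic energies in the gas phase. For this step the calculation gives a reaction energy of 45.7 kcal/mol at B3LYP-D3(BJ)/def2-SVP and of 37.1 kcal/mol at B3LYP-D3(BJ)/def2-TZVP: a shift of -8.6 kcal/mol. Within the class, over 226 counted steps, the shift has a median of -9.1 kcal/mol, eight of ten from -9.6 kcal/mol to -8.5 kcal/mol; among those counted, this step lies inside that span. As to a further step of the class, its reaction energy at B3LYP-D3(BJ)/def2-SVP less 9.1 kcal/mol stands for the one at B3LYP-D3(BJ)/def2-TZVP; 0.6 kcal/mol is the margin, as far as that span reaches from the median; such a margin covers the move from one level to the other and says nothing of the error left at the second. On this step: 45.7 kcal/mol less 9.1 kcal/mol gives 36.6 kcal/mol, where B3LYP-D3(BJ)/def2-TZVP gives 37.1 kcal/mol, a gap of 0.5 kcal/mol, inside the margin.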